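In `O=[C:5]=[C:8](F)F.CC[C:7]#[C:1]CC(C)C>>CC[C:7]1=[C:1](CC(C)C)[C:8](F)(F)[C:5]1=O`, the bonds to be made are C8-C1 and C5-C7. Every atom of both partners stays in the product, and no connection between atoms is cut outright. C8-C5 drops to a single bond. C7-C1 is drawn triple on the left and double on the right. The product holds a four-membered ring, running C7, C1, C8, C5 and back to C7. On that ring, C5 carries the carbonyl oxygen, C8 the two fluorines, C1 the isobutyl group and C7 the ethyl group. As drawn, from left to right, this step is a [2+2] cycloaddition of a ketene with an alkyne to a cyclobutenone.

The path was located once: the saddle point and the minima on both sides were optimised at B3LYP-D3(BJ)/def2-SVP. Every other level is a single-point energy on those same structures. How high is the barrier at each level? How large is the energy of reaction at each? And how far does each single-point barrier lie from the value at the level of the optimisation? Unless something else is named, barriers are counted from the complex of the two partners and given in electronic energy, in the gas phase, at B3LYP-D3(BJ)/def2-SVP.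

The optimised structures themselves give a 3.9 kcal/mol barrier at B3LYP-D3(BJ)/def2-SVP in the gas phase, in electronic energy, above the complex of the two partners. The first single point comes to a 4.3 kcal/mol barrier at B3LYP/6-31G(d)//B3LYP-D3(BJ)/def2-SVP in the gas phase, in electronic energy, above the complex of the two partners. A series of three basis sets with a second functional then starts from a 5.0 kcal/mol barrier at M06-2X/6-31G(d)//B3LYP-D3(BJ)/def2-SVP in the gas phase, in electronic energy, above the complex of the two partners. Its second member gives a 5.0 kcal/mol barrier at M06-2X/6-311+G(d,p)//B3LYP-D3(BJ)/def2-SVP in the gas phase, in electronic energy, above the complex of the two partners. Its third member brings a 5.7 kcal/mol barrier at M06-2X/def2-TZVP//B3LYP-D3(BJ)/def2-SVP in the gas phase, in electronic energy, above the complex of the two partners. The closing single point, with a third functional, comes to a 5.3 kcal/mol barrier at ωB97X-D/6-311+G(d,p)//B3LYP-D3(BJ)/def2-SVP in the gas phase, in electronic energy, above the complex of the two partners.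

The energy of reaction is the next question. The level of the optimisation yields a -69.2 kcal/mol reaction energy at B3LYP-D3(BJ)/def2-SVP in the gas phase, in electronic energy, between the minima at the two ends of the path. The first single point brings a -69.1 kcal/mol reaction energy at B3LYP/6-31G(d)//B3LYP-D3(BJ)/def2-SVP in the gas phase, in electronic energy, between the minima at the two ends of the path. The series of three basis sets opens with a -71.6 kcal/mol reaction energy at M06-2X/6-31G(d)//B3LYP-D3(BJ)/def2-SVP in the gas phase, in electronic energy, between the minima at the two ends of the path. Its second member gives a -68.7 kcal/mol reaction energy at M06-2X/6-311+G(d,p)//B3LYP-D3(BJ)/def2-SVP in the gas phase, in electronic energy, between the minima at the two ends of the path. Its third member comes to a -67.0 kcal/mol reaction energy at M06-2X/def2-TZVP//B3LYP-D3(BJ)/def2-SVP in the gas phase, in electronic energy, between the minima at the two ends of the path. The closing single point brings a -74.1 kcal/mol reaction energy at ωB97X-D/6-311+G(d,p)//B3LYP-D3(BJ)/def2-SVP in the gas phase, in electronic energy, between the minima at the two ends of the path.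

The barriers can now be set against the level of the optimisation, in the same order of levels. For the first single point, from B3LYP-D3(BJ)/def2-SVP to B3LYP/6-31G(d)//B3LYP-D3(BJ)/def2-SVP the barrier, counted from the complex of the two partners, moves by 0.4 kcal/mol: the two values count as about the same; both barriers are in electronic energy in the gas phase. Turning to the series of three basis sets, from B3LYP-D3(BJ)/def2-SVP to M06-2X/6-31G(d)//B3LYP-D3(BJ)/def2-SVP the barrier, counted from the complex of the two partners, rises by 1.1 kcal/mol; both barriers are in electronic energy in the gas phase. With its second member, from B3LYP-D3(BJ)/def2-SVP to M06-2X/6-311+G(d,p)//B3LYP-D3(BJ)/def2-SVP the barrier, counted from the complex of the two partners, rises by 1.1 kcal/mol; both barriers are in electronic energy in the gas phase. With its third member, from B3LYP-D3(BJ)/def2-SVP to M06-2X/def2-TZVP//B3LYP-D3(BJ)/def2-SVP the barrier, counted from the complex of the two partners, rises by 1.8 kcal/mol; both barriers are in electronic energy in the gas phase. For the closing single point, from B3LYP-D3(BJ)/def2-SVP to ωB97X-D/6-311+G(d,p)//B3LYP-D3(BJ)/def2-SVP the barrier, counted from the complex of the two partners, rises by 1.4 kcal/mol; both barriers are in electronic energy in the gas phase.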